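A furan ring sits on the nitrogen next to the reacting carbons in the step drawn as `c1cc([N+:9]([CH-:2][CH:3]=[CH2:7])=[CH2:1])co1>>c1cc([N:9]2[CH:2]=[CH:3][CH2:7][CH2:1]2)co1`. The step drawn here, read from left to right, is a 1,5-electrocyclisation of a C-vinyl azomethine ylide. In the reactant, N9 carries the formal positive charge and has three carbon neighbours: the furan ring, bonded through a ring carbon one atom removed from the ring oxygen; C1, a methylene end joined to N9 by a double bond; and C2. C2 bears one hydrogen and the formal negative charge. C2 is bonded to C3, which also bears one hydrogen, and C3 is joined by a double bond to C7, another methylene end. C1 and C7 carry nothing beyond their hydrogens. In the step, C1-C7 forms. C2-C3 rises to a double bond. N9-C1 drops to a single bond. C3-C7 drops to a single bond. The product is neutral, with both formal charges gone, and its five-membered ring runs N9, C2, C3, C7, C1. N9 now stands directly on the ring's double bond through C2, and C1 and C7 are the two methylene groups of the ring. The structures are the gas-phase ones throughout, and a solvent model is laid on them in single-point calculations; every barrier is taken from the reactant at its lowest located minimum; barriers are told in electronic energy, at B3LYP-D3(BJ)/def2-SVP. For this step the calculation gives a barrier of 8.5 kcal/mol in a conductor-like polarizable continuum model of acetonitrile and of 8.0 kcal/mol in the SMD (solvation model based on density) continuum model of acetonitrile: the change of model shifts the barrier by -0.5 kcal/mol. With 169 steps of this class counted, eight of ten shifts lie from -0.6 kcal/mol to -0.3 kcal/mol, around a median of -0.5 kcal/mol; this step belongs to those counted and lies within that span. Where a further step of this class comes in, the barrier in the SMD model of acetonitrile is estimated as the one in the conductor-like model of acetonitrile less 0.5 kcal/mol, plus or minus 0.2 kcal/mol (so far does the span reach from its median); the margin speaks of the shift alone and leaves open whether either model is right. Put to this step, the rule gives 8.5 kcal/mol less 0.5 kcal/mol, or 8.0 kcal/mol: to the tenth the barrier computed in the SMD model of acetonitrile; had nothing been taken off, 0.5 kcal/mol would lie between the two.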